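`CCC[CH2:1][OH:3].C1CC1[N:8]=[CH2:4]>>CCC[CH:1]=[O:3].C1CC1[NH:8][CH3:4]`

`CCC[CH2:1][OH:3].COC[N:8]=[CH2:4]>>CCC[CH:1]=[O:3].COC[NH:8][CH3:4]`

Each of the two reactions drawn here, read from left to right, is an uncatalysed transfer of two hydrogens from an alcohol to an imine.

The cyclopropyl member and the methoxymethyl member start from the same alcohol, butanol, a straight four-carbon chain whose end carbon C1 bears O3 and H1, with H3 on O3. Each also uses an imine with the same reacting end: a methylene carbon, C4, double-bonded to N8. In both reactions H1-C1 and O3-H3 break, while H1-C4 and H3-N8 form. H1 passes from carbon to carbon and H3 from oxygen to nitrogen. C1-O3 rises to a double bond and C4-N8 drops to a single bond. The one group that is changed stands on N8. In the cyclopropyl member it is a three-membered carbon ring, joined to N8 through one ring carbon. In the methoxymethyl member it is a methylene carbon joined to N8 and to an oxygen that carries a methyl group. Either way the group sits directly on a reacting atom, the nitrogen that takes up H3. The alcohol ends as butanal in both reactions, with C1 as the aldehyde carbon. The imine ends as a secondary amine: N8 carries the former H3, the methyl group made of C4 and the former H1, and the changed group.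

The geometries come from B3LYP-D3(BJ)/def2-SVP for both levels; gaps of 1.0 kcal/mol or less are left uncalled; all barriers here are electronic energies in the gas phase; both members' barriers are counted from the separated molecules.

At B3LYP-D3(BJ)/def2-SVP the barrier is 19.2 kcal/mol for the cyclopropyl member and 17.0 kcal/mol for the methoxymethyl member: the two lie 2.2 kcal/mol apart, and the methoxymethyl member has the lower barrier.

The cyclopropyl member's barrier stands at 29.6 kcal/mol and the methoxymethyl member's at 27.9 kcal/mol at ωB97M-V/def2-TZVP; the methoxymethyl member's is the lower by 1.7 kcal/mol.

The barriers move by +10.4 kcal/mol for the cyclopropyl member and by +10.9 kcal/mol for the methoxymethyl member between B3LYP-D3(BJ)/def2-SVP and ωB97M-V/def2-TZVP; the gap, the methoxymethyl member's barrier less the cyclopropyl member's, goes from -2.2 kcal/mol to -1.7 kcal/mol: a move of 0.5 kcal/mol.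

Among 192 counted pairs that 189 reactions of the class form, barriers move by 11.0 kcal/mol in the median, gaps by 0.3 kcal/mol, each taken without its sign; in eight of ten pairs the gap moves by 0.7 kcal/mol at most; of the 103 pairs whose gap is called at B3LYP-D3(BJ)/def2-SVP, the order at ωB97M-V/def2-TZVP is the same in 89, the reverse in none and too close to call in 14; the class's count takes in this pair too.

When a further pair of the class is taken up, what the gap is at B3LYP-D3(BJ)/def2-SVP serves as the estimate at ωB97M-V/def2-TZVP, and eight of ten stay within 0.7 kcal/mol of that; a single barrier is another matter: its median move, 11.0 kcal/mol, is at least twice the gap's, 0.3 kcal/mol; the 0.7 kcal/mol comes from the spread of the gaps' moves and says nothing of the error of either level.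

Here the gap moves by 0.5 kcal/mol, which is within the allowance of 0.7 kcal/mol; the methoxymethyl member has the lower barrier at B3LYP-D3(BJ)/def2-SVP and at ωB97M-V/def2-TZVP alike: the order holds.

How often such an estimate holds was counted on some computed cases of the class; for further cases it may hold less often.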